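Let us begin with what our forecaster has in front of it: the structures, the bonds that change, the level, the medium and what is asked. It has no number from the calculation, neither an energy nor a length nor a bond order.

So we draw what it sees. The reactant `CC(=O)c1ccc([C@H:3]2[CH2:7][C:9](=O)[N:6]2C)cc1` holds a four-membered ring. Going round that ring we meet C3, C7, C9 and N6. C3 carries a benzene ring with an acetyl group in the para position, C7 is a methylene, C9 is the carbonyl carbon, and N6 carries a methyl group. Two ring bonds break, C7-C9 and C3-N6. C7-C3 rises to a double bond, and N6-C9 rises to a double bond. The fragments on the right of the arrow are `C=Cc1ccc(C(C)=O)cc1` and `CN=C=O`.

As drawn, from left to right, this step is a [2+2] cycloreversion of a beta-lactam to an alkene and an isocyanate.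

The forecaster reasoned that C3-N6 would stretch most. It reasoned that a partial benzylic cation at C3 paired with an amide-like nitrogen anion would be the accessible polarization. The forecaster reasoned that C7-C9 would trail, since C7 would be an unactivated methylene (a mistaken premise, as C7 is alpha to the lactam carbonyl) and C9 would gain isocyanate character only once the nitrogen lone pair was freed. It guessed a length for each of these two bonds at the transition state. The forecaster argued that the stable cumulene and the conjugated alkene would supply the driving force. It expected the breaking of a carbon-nitrogen bond and a carbon-carbon bond to set the barrier, and it guessed a figure for that barrier. It pictured one bond far along and the other barely started, with the fragments not yet formed; it concluded that the transition state would be central.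

Now the calculation takes over, and we agree on a convention for the energies: what follows is electronic energy at ωB97M-V/def2-TZVP on geometries from B3LYP-D3(BJ)/def2-SVP in the gas phase wherever nothing else is named, with each barrier counted from the minimum at the reactant end of the path. Across the step as a whole the calculation arrives at a reaction energy of 12.7 kcal/mol in electronic energy between the minima at the two ends of the path at ωB97M-V/def2-TZVP//B3LYP-D3(BJ)/def2-SVP in the gas phase.

Next comes the climb to the saddle point, which we write out method by method. On the geometries optimised at B3LYP-D3(BJ)/def2-SVP, the saddle point's and those of the minima on both sides, the barrier in electronic energy above the minimum at the reactant end of the path in the gas phase comes to 49.1 kcal/mol at B3LYP-D3(BJ)/def2-SVP, 46.3 kcal/mol at B3LYP-D3(BJ)/6-31G(d), 55.9 kcal/mol at PBE0-D3(BJ)/def2-SVP, 60.0 kcal/mol at ωB97X-D/def2-SVP and 54.0 kcal/mol at ωB97M-V/def2-TZVP. The blind forecast of 45.0 kcal/mol for the barrier in electronic energy above the minimum at the reactant end of the path at ωB97M-V/def2-TZVP//B3LYP-D3(BJ)/def2-SVP in the gas phase lies 9.0 kcal/mol under the calculated value.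

We can also try the surroundings on the board, one continuum at a time. Going from the gas phase to the SMD (solvation model based on density) continuum model of toluene at B3LYP-D3(BJ)/def2-SVP, in electronic energy, moves the barrier, counted from the reactant at its lowest located minimum, by 0.1 kcal/mol, which counts as about the same. Going from the gas phase to the SMD (solvation model based on density) continuum model of acetonitrile at B3LYP-D3(BJ)/def2-SVP, in electronic energy, lowers the barrier, counted from the reactant at its lowest located minimum, by 1.3 kcal/mol.

Back to the geometry, and first to the carbon-carbon bond of the ring that breaks. The path starts with C7-C9 at 1.54 Å at the reactant end of the path and arrives at the saddle point with C7-C9 at 1.68 Å at the transition state. The forecast of 1.90 Å for C7-C9 is 0.22 Å longer than the calculated value.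

Its partner in the ring is the carbon-nitrogen bond. The path opens with C3-N6 at 1.47 Å at the reactant end of the path and stands at the saddle point with C3-N6 at 2.54 Å at the transition state. The forecast of 2.20 Å for C3-N6 is 0.34 Å shorter than the calculated value.

We turn from lengths to electrons: by bond order is meant the Wiberg bond order in the IAO basis, by charge the IAO charge, at B3LYP-D3(BJ)/def2-SVP. The bond order of C7-C9 at the transition state, 0.68, is larger than that of C3-N6, 0.17. The two ring bonds that stay show a C7-C3 bond order of 1.22 at the transition state and an N6-C9 bond order of 1.46.

Next the charges, atom by atom, each beside its value in the reactant. We have a charge of -0.19 e on N6 at the reactant end of the path and then a charge of -0.40 e on N6 at the transition state. Beside it stands a charge of 0.00 e on C3 at the reactant end of the path, and then a charge of 0.02 e on C3 at the transition state.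

How far has each breaking bond come at the saddle point? C7-C9 has covered 27% of the way to its product bond order, and C3-N6 has covered 83% of the way to its product bond order. At the transition state, C7-C9 is less advanced than C3-N6. The two breaking bonds have made 55% of their change in bond order on average at the transition state, with a synchronicity of 0.49 at the transition state. The blind forecast that the transition state would be central holds: the transition state is central.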